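At the reactant end of the path, before any bond has started to change, two molecules are present, as yet joined by no bond. The reaction as drawn is `C=C[N:9]=[N+:5]=[N-:8].COB(OC)[C:4]#[CH:3]>>C=C[n:9]1[n:5][n:8][cH:3][c:4]1B(OC)OC`. The step drawn here, read from left to right, is a 1,3-dipolar cycloaddition of an azide to an alkyne.

The azide, `C=C[N:9]=[N+:5]=[N-:8]`, is a chain of three nitrogen atoms. N9 carries a vinyl group, attached through one of the two carbons of that group, and is drawn with a double bond to N5. N5 is the central atom of the chain and bears the formal positive charge. N8 is the terminal atom, bears the formal negative charge, is drawn with a double bond to N5 and carries no substituent.

The alkyne, `COB(OC)[C:4]#[CH:3]`, has its triple bond between C4 and C3. C3 carries one hydrogen atom. C4 carries a boron atom, and that boron atom holds two methoxy groups, each attached through its oxygen. The two ends of the triple bond therefore differ: one bears hydrogen, the other boron.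

Two bonds form, and each of them joins the two molecules: N9-C4 and N8-C3. The nitrogen atom with the vinyl group thus bonds to the carbon atom with the boron group, and the unsubstituted terminal nitrogen atom bonds to the carbon atom with the hydrogen. No bond breaks in the drawn change, and every atom of both reactants stays in the product. Three bonds already present also change: N9-N5 and N5-N8, drawn double in the azide, and C4-C3, drawn triple in the alkyne, all end up as aromatic bonds of the new ring.

The product, `C=C[n:9]1[n:5][n:8][cH:3][c:4]1B(OC)OC`, holds a five-membered ring of three nitrogen atoms and two carbon atoms. Around that ring the sequence runs N9, N5, N8, C3, C4 and back to N9. The vinyl group stays on N9, the boron group with its two methoxy groups stays on C4, and the hydrogen stays on C3. The vinyl group and the boron group thereby stand on neighbouring ring atoms, while N5 and N8 carry no substituent.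

Counted from the complex of the two partners, the energies are electronic, at B3LYP-D3(BJ)/def2-SVP in the gas phase; how far a bond has come is measured by the share made of its change in Wiberg bond order from end to end of the path. This step's barrier is 18.4 kcal/mol and its reaction energy -59.9 kcal/mol. The saddle point has N9-C4 at 2.30 Å (bond order 0.23) and N8-C3 at 2.00 Å (bond order 0.40). On the mean the two forming bonds have come 24% of their way at the saddle point; the 145 steps of its class computed alike show a median of 22%, eight of ten between 21% and 24%: this step lies at the upper edge of that span. Halved at the median of their reaction energies, -66.6 kcal/mol, these steps show a median of 21% at the saddle points of the more downhill half and of 22% in the other half: in this class the two halves do not part clearly; this step is of the less downhill half. Over 87 classes computed alike the classes' saddle points lie at a median of 27% in the most downhill third of the classes, by their median reaction energies (-107.9 kcal/mol to -31.5 kcal/mol), of 39% in the middle third and of 51% in the third at the uphill end (-9.5 kcal/mol to +39.7 kcal/mol); this step's class, at -66.6 kcal/mol, stands in the first third; for related steps textbooks know this direction, the more downhill the earlier the saddle point, as the Hammond postulate.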